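The ring in which the bonds change, in the step `CO[C@@H:6]([CH:3]=[CH2:5])[C@@H:8](C(F)(F)F)[CH:7]=[CH2:4]>>CO/[CH:6]=[CH:3]\[CH2:5][CH2:4]/[CH:7]=[CH:8]\C(F)(F)F`, has six atoms at the saddle point, running C5, C3, C6, C8, C7, C4, and its shape is a chair.

The step drawn here, read from left to right, is a Cope rearrangement.

Read from the structures, the reactant has C6 and C8 joined by a single bond. C6 carries the methoxy group and the vinyl unit with C3 and C5; C8 carries the trifluoromethyl group and the vinyl unit with C7 and C4. The two vinyl ends, C5 and C4, are the atoms that meet: C5-C4 forms, and C6-C8 breaks. C5-C3 and C7-C4 each drop to a single bond, while C3-C6 and C8-C7 each rise to a double bond. The product is an open chain, with the methoxy group at one end and the trifluoromethyl group at the other.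

The saddle point and the minima on both sides were optimised at B3LYP-D3(BJ)/def2-SVP. The levels M06-2X/def2-TZVP and PBE0-D3(BJ)/def2-TZVP enter as single points on those geometries. How high is the barrier at each of these levels, and what reaction energy does each assign? Which way, and by how much, does each single-point level shift the barrier from the number at the geometry's own level?

The setting, unless another is named: electronic energy, B3LYP-D3(BJ)/def2-SVP, the gas phase, with a barrier measured from the reactant at its lowest located minimum. In this setting the calculation arrives at a barrier of 28.0 kcal/mol at B3LYP-D3(BJ)/def2-SVP in the gas phase, in electronic energy, above the reactant at its lowest located minimum. The first single point yields a barrier of 33.9 kcal/mol at M06-2X/def2-TZVP//B3LYP-D3(BJ)/def2-SVP in the gas phase, in electronic energy, above the reactant at its lowest located minimum. The second single point yields a barrier of 30.2 kcal/mol at PBE0-D3(BJ)/def2-TZVP//B3LYP-D3(BJ)/def2-SVP in the gas phase, in electronic energy, above the reactant at its lowest located minimum.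

Now the two ends of the step. The geometry's own level assigns a -5.2 kcal/mol reaction energy at B3LYP-D3(BJ)/def2-SVP in the gas phase, in electronic energy, between the reactant and the product, each at its lowest located minimum. The first single point assigns a -2.9 kcal/mol reaction energy at M06-2X/def2-TZVP//B3LYP-D3(BJ)/def2-SVP in the gas phase, in electronic energy, between the reactant and the product, each at its lowest located minimum. The second assigns a -4.6 kcal/mol reaction energy at PBE0-D3(BJ)/def2-TZVP//B3LYP-D3(BJ)/def2-SVP in the gas phase, in electronic energy, between the reactant and the product, each at its lowest located minimum.

The shifts in the barrier come in the same sequence. For the first single point, going from B3LYP-D3(BJ)/def2-SVP to M06-2X/def2-TZVP//B3LYP-D3(BJ)/def2-SVP, in electronic energy in the gas phase, raises the barrier, counted from the reactant at its lowest located minimum, by 5.9 kcal/mol. For the second, going from B3LYP-D3(BJ)/def2-SVP to PBE0-D3(BJ)/def2-TZVP//B3LYP-D3(BJ)/def2-SVP, in electronic energy in the gas phase, raises the barrier, counted from the reactant at its lowest located minimum, by 2.2 kcal/mol.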